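Given `O=C1Nc2ccc(Cl)cc2[C@@](c2ccccc2)([C:3]#[CH:8])O1.Fc1ccc(C[N:7]=[N+:6]=[N-:4])cc1>>O=C1Nc2ccc(Cl)cc2[C@@](c2ccccc2)([c:3]2[cH:8][n:7](Cc3ccc(F)cc3)[n:6][n:4]2)O1`, the forecaster thought first that an addition like this one should be slow without a metal. In kind, the step is a cycloaddition of an azide to a terminal alkyne that gives the 1,4-triazole. What can be read off the drawing? C8 is the terminal alkyne carbon and bears the hydrogen. C3 is the internal alkyne carbon, bonded to the ring carbon that also carries the phenyl group and the ring oxygen. N7 bears the fluorobenzyl group, and N4 is the far end of the azide. In the product, C8-N7 and C3-N4 are new bonds.

What has to be paid for at the saddle point? The forecaster reasoned that the cost would come from bending both the azide and the alkyne out of linearity. It thought that little of this cost would be repaid there, because the new ring should form only beyond that point. The forecaster judged that the propargylic oxygen and the carbamate ring should lower the acceptor orbital of the alkyne a little, which would help slightly. It argued that some binding between the partners should be lost at the rigid transition state, and that this loss would raise the barrier.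

What then should fix the two distances? The forecaster reasoned that N7 should hold the largest share of the highest occupied orbital of the azide. It reasoned that the terminal carbon C8 should be easy to approach, so C8-N7 should be the shorter forming bond. The forecaster expected C3-N4 to be the longer one, because C3 stands next to a quaternary centre and N4 should bond later.

What do the numbers say? Energies and coordinates were obtained with a neural network potential named OrbMol v2. The potential aims to copy ωB97M-V/def2-TZVPD. Geometries and energies both carry a correction from a small network taught on similar steps at the potential's target DFT level. Counting starts at the partners' complex, with gas-phase electronic energy. How much energy lies between the two sides? The computation finds a -69.9 kcal/mol reaction energy between the minima at either end. And how high is the saddle point? The climb comes to an activation barrier of 28.7 kcal/mol. The blind guess of 23.0 kcal/mol for the barrier came out 5.7 kcal/mol too low. The barrier is counted from one arrangement and conformer of the partners, and a lower one may exist.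

Wiberg bond orders and charges were computed with GFN2-xTB. Where do the bonds of the alkyne and the azide stand at the transition state? The transition state shows a bond order of 2.58 for C8-C3 in the transition structure, a bond order of 1.47 for N7-N6 and a bond order of 2.10 for N6-N4. And how much of the new bonds is present in that same picture? The forming bonds carry a bond order of 0.27 for C8-N7 and a bond order of 0.26 for C3-N4.

What distances must these bonds reach? The product has C8-N7 measuring 1.35 Å at the product end of the path and a C3-N4 distance of 1.36 Å at the path's end. Which distances, then, belong to the saddle point? At the terminal carbon, the computed structure has C8-N7 at 2.11 Å at the saddle. The guess of 2.10 Å for C8-N7 proved 0.01 Å too short. At the internal carbon, the same structure has C3-N4 of length 2.18 Å at the saddle point. The forecast of 2.30 Å for C3-N4 lay 0.12 Å too long.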